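Start with what hangs on the reacting atoms. In `COC(=O)C[C:3]#[N+:4][S-:9]`, a nitrile sulfide, C3 is the carbon triply bonded to N4, and it carries a methylene group that leads on to a methyl ester. N4 stands between C3 and the sulfur S9, with a formal positive charge on N4 and a formal negative charge on S9. S9 is a bare end with no substituent. The ester carbonyl carbon stands two bonds away from C3. The partner `c1coc([C:7]#[CH:8])c1` is a terminal alkyne. Its C8 carries one hydrogen, and its C7 carries a furan ring, joined through the ring carbon next to the ring oxygen. That oxygen stands two bonds away from C7. The two molecules meet end to end: C3-C8 forms between the nitrile carbon and the hydrogen-bearing alkyne carbon, and S9-C7 forms between the sulfur and the furan-bearing alkyne carbon; no bond breaks. The product `COC(=O)C[c:3]1[n:4][s:9][c:7](-c2ccco2)[cH:8]1` holds one new five-membered ring. Of its atoms, C3 now bears the ester chain as a ring substituent, C7 the furan ring, C8 its hydrogen, and S9 no group at all.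

A card (a summary in numbers, counted over reactions of one class) of this reaction's class rests on 39 reactions that we have computed ourselves; each is, as drawn, a 1,3-dipolar cycloaddition of a nitrile sulfide to an alkyne; these reactions all pair a nitrile sulfide with a terminal alkyne; for each the path counted is the one that bonds the substituted carbon of the alkyne to the sulfur end of the dipole. The card's reactions differ from one another in the group on the nitrile sulfide's carbon and the group on the triple bond; in all else that is drawn they are alike. A barrier counts from the separated molecules; all energies are electronic, at ωB97M-V/def2-TZVP//B3LYP-D3(BJ)/def2-SVP in the gas phase. The card's median barrier is 11.0 kcal/mol, and eight of ten of its barriers lie between 9.1 kcal/mol and 11.8 kcal/mol. With each member left out in turn, the median of the others misses its barrier by 1.0 kcal/mol on the mean and comes within two kcal/mol for 90% of them. This reaction's own estimate, made without it, is 11.1 kcal/mol. This reaction's barrier from the calculation itself is 9.4 kcal/mol. Held against the range that eight in ten of the card's barriers fill, this barrier lies inside it. At 1.7 kcal/mol too high, the estimate's miss is larger than the card's mean error of 1.0 kcal/mol. At the saddle point, the card has C3-C8 between 2.22 Å and 2.34 Å in eight of ten reactions and estimates 2.25 Å; calculated: 2.33 Å; the card has S9-C7 between 2.74 Å and 3.02 Å in eight of ten reactions and estimates 2.88 Å; calculated: 2.84 Å.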